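The question is which bonds change on each of two rival paths from `C=C(CO)C(C)=C=N`, how high each barrier is, and how far each changing bond has come at each transition state.

With the labels of path 2, the structure is `C=[C:9]([C:5](C)=[C:8]=N)[CH2:4]O`. C9 carries a terminal methylene group and the hydroxymethyl carbon C4, and it is joined to C5. C5 bears a methyl group and a double bond to C8, and C8 ends the chain in a double bond to nitrogen. With the labels of path 1, `C=[C:9](C(C)=[C:8]=[NH:10])[CH2:4][OH:6]`, that nitrogen is N10, which carries one hydrogen, and the hydroxyl group on C4 consists of O6 and the former H6.

Two paths leave this structure, and both break C4-C9. Path 2 is the reaction `C=[C:9]([C:5](C)=[C:8]=N)[CH2:4]O>>[H]/N=[C:8](\[C:5](C)=[C:9]=C)[CH2:4]O`. C4 moves from C9 to C8: C4-C8 forms, C4-C9 breaks, C9-C5 rises to a double bond and C5-C8 drops to a single bond. At its transition state the reacting atoms form a ring of four atoms. The product, `[H]/N=C(/CO)C(C)=C=C`, is still one molecule.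

Path 1 is the reaction `C=[C:9](C(C)=[C:8]=[NH:10])[CH2:4][OH:6]>>[O:6]=[CH2:4].C=[C:9]1C(C)=[C:8]1[NH2:10]`. Here C9-C8 and N10-H6 form, C4-C9 and O6-H6 break, C4-O6 rises to a double bond and N10-C8 drops to a single bond. At its transition state the reacting atoms form a ring of six atoms. The structure splits into formaldehyde, `C=O`, and `C=C1C(C)=C1N`, whose drawn ring has three atoms.

Working only from the structures, the forecaster reasoned that N10 would be the most basic site and would take H6 from the hydroxyl group. It expected that formaldehyde would leave as a small neutral molecule, and that its departure would pay for much of the reorganisation. The forecaster pictured path 2 as a bare shift of a saturated carbon, with no proton relay and no departing fragment. It expected a tight, poorly overlapping transition state there. The forecaster expected that path 1 would have the lower barrier, and it guessed a size for the gap.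

Unless something else is named, an energy here is an electronic energy at ωB97M-V/def2-TZVP on geometries from B3LYP-D3(BJ)/def2-SVP in the gas phase, and a barrier is counted from the minimum at the reactant end of the path. The blind forecast that path 1 would have the lower barrier holds: the barrier in electronic energy above the minimum at the reactant end of the path at ωB97M-V/def2-TZVP//B3LYP-D3(BJ)/def2-SVP in the gas phase on path 2, 86.2 kcal/mol, is higher than that on path 1, 80.3 kcal/mol. On the size of the gap, the blind forecast of 10.0 kcal/mol for the gap by which path 1 would lie below the other, both barriers taken in electronic energy above the minimum at the reactant end of the path at ωB97M-V/def2-TZVP//B3LYP-D3(BJ)/def2-SVP in the gas phase, came out 4.1 kcal/mol too large.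

Path 2 is the first transition state to follow. Charges are IAO charges and bond orders are Wiberg bond orders in the IAO basis, at B3LYP-D3(BJ)/def2-SVP. The transition state of path 2 is central. For the migrating carbon C4, C4-C8 has made 36% of its change in bond order at the transition state of path 2, and C4-C9 has made 64% of its change in bond order. Seen from C4, at the transition state of path 2, C4-C8 is less advanced than C4-C9. Among the atoms of the ring, the calculation finds a charge of -0.08 e on C4 at the transition state of path 2, a charge of 0.06 e on C9 and a charge of 0.18 e on C8.

Path 1 is next. The transition state of path 1 is late. In its carbon frame, C9-C8 has made 40% of its change in bond order at the transition state of path 1, and C4-C9 has made 61% of its change in bond order. For H6 in transit between O6 and N10, O6-H6 has made 72% of its change in bond order, and N10-H6 has made 70% of its change in bond order. At the transition state of path 1, O6-H6 and N10-H6 are about equally far along. At the transition state of path 1, C4-C9 is further along than C9-C8, and at the transition state of path 1, N10-H6 is further along than C9-C8. Likewise, O6-H6 is further along than C9-C8 at the transition state of path 1. The carbons of this ring hold a charge of 0.07 e on C4 at the transition state of path 1, a charge of -0.08 e on C9 and a charge of 0.20 e on C8.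

Turning to the product sides, the reaction energy in electronic energy between the minima at the two ends of the path at ωB97M-V/def2-TZVP//B3LYP-D3(BJ)/def2-SVP in the gas phase on path 1, 32.7 kcal/mol, is higher than that on path 2, -0.9 kcal/mol.

On the question of the barriers, path 1 is favoured over path 2, of the paths computed. Between the two saddle points, the barrier in electronic energy above the minimum at the reactant end of the path at ωB97M-V/def2-TZVP//B3LYP-D3(BJ)/def2-SVP in the gas phase of path 2 lies 5.9 kcal/mol above that of path 1.

The same saddle point of path 2 also carries a 79.7 kcal/mol barrier in electronic energy above the minimum at the reactant end of the path at B3LYP-D3(BJ)/def2-SVP in the gas phase on path 2. Beside it stands a 74.5 kcal/mol barrier in electronic energy above the minimum at the reactant end of the path at B3LYP-D3(BJ)/def2-SVP in the gas phase on path 1.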